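Start with the groups on the reacting atoms, straight off the drawing: `C[C:4]#[N+:5][N-:3]c1ccccc1.CCO[C:7]#[CH:1]>>CCO[c:7]1[n:3](-c2ccccc2)[n:5][c:4](C)[cH:1]1`. As drawn, from left to right, this step is a 1,3-dipolar cycloaddition of a nitrile imine to an alkyne. In `C[C:4]#[N+:5][N-:3]c1ccccc1` the reacting chain runs C4, N5, N3. C4 carries a methyl group and is triple-bonded to N5, which has the formal plus charge. N5 is singly bonded to N3, which has the formal minus charge and carries a phenyl group. Each end of the chain has one substituent, and N5 in the middle has none. The alkyne `CCO[C:7]#[CH:1]` is ethoxyacetylene. Its C7 carries the ethoxy group through oxygen, and the other carbon of the triple bond, C1, carries a hydrogen. Two bonds form in this step, C4-C1 and N3-C7, and they join the two ends of the chain to the two ends of the alkyne. C4-N5 and C1-C7, each triple as drawn, end up as ring bonds. The product `CCO[c:7]1[cH:1][c:4](C)[n:5][n:3]1-c1ccccc1` is a pyrazole, a new five-membered ring with two neighbouring nitrogens. The ethoxy-bearing C7 now has the phenyl-bearing N3 as a neighbour, and the hydrogen-bearing C1 has the methyl-bearing C4 as a neighbour. The drawn product carries no formal charges, and N5 is now the ring nitrogen with no substituent. The geometries come from B3LYP-D3(BJ)/def2-SVP; the barriers, electronic energies in the gas phase, count from the separated molecules. Between M06-2X/def2-TZVP and ωB97M-V/def2-TZVP this step's barrier moves by -2.1 kcal/mol: from 8.5 kcal/mol to 6.4 kcal/mol. Among the 112 steps of its class computed alike the median move is -1.5 kcal/mol; between -2.1 kcal/mol and -1.1 kcal/mol lie eight of ten: this step lies at the lower edge of that span. For a next step computed alike expect the barrier at ωB97M-V/def2-TZVP within 0.6 kcal/mol of its barrier at M06-2X/def2-TZVP plus the class's median: it held in eight of ten or more of these steps. If nothing is added, this step's barrier at M06-2X/def2-TZVP is 2.1 kcal/mol off the one at ωB97M-V/def2-TZVP; with the median added the sum reads 7.0 kcal/mol and misses by 0.6 kcal/mol: within the allowance. None of the 112 steps counted is this step.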